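Let us begin with what the forecaster could see, and what it could not. It had the structures, the bonds that change, the level and the medium in front of it, and it had no number from the calculation. We put the same drawing on the board: `C=C[N:6]=[N+:4]=[N-:7].COC(=O)OC[C:5]#[CH:1]>>C=C[n:6]1[n:4][n:7][c:5](COC(=O)OC)[cH:1]1`. As drawn, from left to right, this step is a 1,3-dipolar cycloaddition of an azide to an alkyne. Partner A is `C=C[N:6]=[N+:4]=[N-:7]`, which bears N4, N6 and N7, and partner B is `[CH:1]#[C:5]COC(=O)OC`, which bears C1 and C5.

Let us take the drawing slowly, atom by atom. The azide chain runs N6, N4, N7. N6 carries the vinyl group, N4 carries the formal positive charge, and N7 is the terminal nitrogen with the formal negative charge. On the other molecule, C1 is the terminal alkyne carbon with its hydrogen. C5 is the inner alkyne carbon, and it carries the methylene of the carbonate side chain. Two bonds form, N6-C1 and N7-C5. The product holds a ring of five atoms.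

What would one say from this alone? The forecaster reasoned that the frontier gaps would be large and that neither partner would be strongly activated. It expected the carbonate to act on the triple bond only mildly through the saturated carbon. It expected the vinyl group to conjugate only weakly with the azide. The forecaster concluded that the barrier would stay in the range of an unactivated pair.

For the saddle point the forecaster expected two unequal forming bonds. It reasoned that N6-C1 at the terminal carbon would be the shorter one and that N7-C5 at the substituted carbon would be the longer one. The forecaster pictured both bonds as still long and the ring as far from formed. It judged that enough bond formation would be present all the same to call the transition state central.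

Now we go to the calculation, one item at a time, and we start with the geometry. The optimised saddle point has N6-C1 at 2.19 Å at the transition state. The forecast of 2.15 Å for N6-C1 turned out 0.04 Å too short, which counts as a hit. We move across to the other new bond, which appears as N7-C5 at 2.18 Å. The forecast of 2.30 Å for N7-C5 turned out 0.12 Å too long, which counts as a hit. Side by side on the board, N6-C1 at the transition state, 2.19 Å, and N7-C5, 2.18 Å, are about the same. For comparison we write the ring beneath them, with N6-C1 at 1.37 Å at the product end of the path and N7-C5 at 1.36 Å.

How far along are these bonds? We need one convention on the board for that question: the bond orders are of Wiberg's kind, in the IAO basis, at B3LYP-D3(BJ)/def2-SVP. The next column carries an N6-C1 bond order of 0.27 at the transition state and an N7-C5 bond order of 0.29. For the bonds of the two partners we note an N4-N7 bond order of 2.12 and a C1-C5 bond order of 2.54. The two forming bonds have made 22% of their change in bond order on average. N6-C1 and N7-C5 are about equally far along at the transition state. The blind forecast that the transition state would be central does not hold: the saddle point is early.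

We turn to the energies, where the level is ωB97M-V/def2-TZVP//B3LYP-D3(BJ)/def2-SVP in the gas phase, the energies are given in electronic energy and a barrier is counted from the complex of the two partners, unless something else is named. What does each partner pay to reach that shape? The electronic distortion energy of partner B at B3LYP-D3(BJ)/def2-SVP in the gas phase, 6.8 kcal/mol, is smaller than that of partner A, 17.9 kcal/mol. Against this cost we set an electronic interaction energy of -12.1 kcal/mol between the two distorted partners at the transition state at B3LYP-D3(BJ)/def2-SVP in the gas phase. On the orbital side, the gap from the HOMO of partner B to the LUMO of partner A at B3LYP-D3(BJ)/def2-SVP, 6.6 eV, is smaller than the gap from the HOMO of partner A to the LUMO of partner B at B3LYP-D3(BJ)/def2-SVP, 6.9 eV. Over the whole path we record a -68.6 kcal/mol reaction energy between the minima at the two ends of the path, in electronic energy at ωB97M-V/def2-TZVP//B3LYP-D3(BJ)/def2-SVP in the gas phase.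

That leaves the climb itself, the question we have been walking toward. The calculation offers a barrier of 12.5 kcal/mol above the separated molecules, in electronic energy at B3LYP-D3(BJ)/def2-SVP in the gas phase. The height we came for is a barrier of 23.7 kcal/mol above the complex of the two partners, in electronic energy at ωB97M-V/def2-TZVP//B3LYP-D3(BJ)/def2-SVP in the gas phase. The blind forecast of 25.0 kcal/mol for the barrier in electronic energy above the complex of the two partners at ωB97M-V/def2-TZVP//B3LYP-D3(BJ)/def2-SVP in the gas phase turned out 1.3 kcal/mol too high, which counts as a hit.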